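Looking at `C[C:9](=[CH2:5])[NH:7][CH2:3][CH2:2]O` and `C/[C:9]([CH2:5][CH2:2]O)=[NH+:7]/[CH2-:3]`, the forecaster thought of an alkyl shift: the carbon that carries the hydroxyl group, C2, leaves C3 and lands on the terminal carbon C5. That much can be read off the drawings. C2-C3 breaks and C2-C5 forms. In the product N7 carries a formal positive charge and C3 a formal negative one, while the starting material is drawn without charges.

The forecaster reasoned that the migrating carbon is saturated and has no lone pair or pi system of its own to help it across. It reasoned that no bridged intermediate could therefore carry the shift, and that C2 would have to be partly bonded to both C3 and C5 at the top of the path. Such a migration was expected to be costly in itself. The forecaster argued that the charge-separated product should lie high above the neutral reactant with nothing around it to stabilise the charges, and that this should add to the cost. The barrier was therefore expected to rank among the highest for a rearrangement of a small molecule. The forecaster inferred that a transition state leading to a high-lying product should look like that product, so it should be late. On the distances, the forecaster pictured the breaking bond as well stretched, and it expected the forming bond to be somewhat shorter than the breaking one.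

Now to the geometry of the computed saddle point, taking the new bond as the starting question. The optimised structure has C2-C5 measuring 2.25 Å at the transition state, against C2-C5 measuring 1.54 Å at the product end of the path. On this distance, the blind forecast of 2.15 Å for C2-C5 at the transition state was 0.10 Å too short, which counts as a hit. The bond that is given up starts as C2-C3 measuring 1.55 Å at the reactant end of the path, and at the saddle point the calculation finds C2-C3 measuring 2.50 Å at the transition state. The forecast of 2.25 Å for C2-C3 was 0.25 Å too short.

Lengths say only part of how much bonding remains, and bond orders are the other handle on that question. A word on definitions: the charges are IAO charges and the bond orders are of Wiberg's kind, in the IAO basis, at B3LYP-D3(BJ)/def2-SVP. The saddle point shows C2-C5 with a bond order of 0.45 at the transition state and C2-C3 with a bond order of 0.38. The two neighbouring bonds of the chain take part as well, with C3-N7 with a bond order of 1.29 and C9-C5 with a bond order of 1.42, and so does C9-N7 between them, which in the drawings rises to a double bond as C9-C5 drops to a single one. Expressed as progress, C2-C5 stands at 45% of its change in bond order, and C2-C3 stands at 62% of its change in bond order. For the pair, on average the two forming and breaking bonds stand at 54% of their change in bond order. Where the saddle point stands on the path: the blind forecast that the transition state would be late does not hold: this is a central transition state. As for the course of the whole path, along the path the bonds change in one stage.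

What remains is the price of the shift. For the energies, the level is M06-2X/def2-TZVP//B3LYP-D3(BJ)/def2-SVP in the gas phase and the energies are given in electronic energy, unless something else is named; a barrier is counted from the minimum at the reactant end of the path. The product end comes out with a reaction energy of 33.6 kcal/mol in electronic energy between the minima at the two ends of the path at M06-2X/def2-TZVP//B3LYP-D3(BJ)/def2-SVP in the gas phase. The climb to the saddle point is an 80.3 kcal/mol barrier in electronic energy above the minimum at the reactant end of the path at M06-2X/def2-TZVP//B3LYP-D3(BJ)/def2-SVP in the gas phase. Set against that number, the blind forecast of 70.0 kcal/mol for the barrier in electronic energy above the minimum at the reactant end of the path at M06-2X/def2-TZVP//B3LYP-D3(BJ)/def2-SVP in the gas phase was 10.3 kcal/mol too low.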